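Notes to self on what "the barrier" means for one cycloaddition. Start with the groups as drawn. The diene `N#C[C:5]([CH:2]=[CH2:4])=[CH2:9]` carries a cyano group on C5, an inner carbon of the diene; C2 is the other inner carbon, and C4 and C9 are the two methylene ends. The partner `C=CC(=O)[CH:3]=[CH2:1]` is a ketone with a vinyl group on each side of the carbonyl carbon; only one vinyl group reacts, and its C3 sits right next to the carbonyl while C1 is the methylene end. The other vinyl group stays as it is.

Reading across to the product `C=CC(=O)[C@@H:3]1[CH2:4][CH:2]=[C:5](C#N)[CH2:9][CH2:1]1`: C4-C3 forms and C9-C1 forms. C4-C2, C5-C9 and C3-C1 each drop to a single bond, and C2-C5 rises to a double bond. The product holds a ring of six carbons, with the cyano group on the ring's double bond and the acyl group on C3. At the saddle point the reacting atoms form a ring of six atoms, with the diene s-cis, and the approach is exo.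

Open questions: how high is the saddle point, and how does that height depend on the kind of energy quoted, on the level, and on the medium?

Convention before anything else: energies are given in electronic energy at ωB97M-V/def2-TZVP//B3LYP-D3(BJ)/def2-SVP in the gas phase, unless something else is named, and a barrier is counted from the separated molecules. For this step the calculation finds a barrier in electronic energy above the separated molecules at ωB97M-V/def2-TZVP//B3LYP-D3(BJ)/def2-SVP in the gas phase that comes to 14.2 kcal/mol.

Now the kinds of energy, one at a time. Next comes a barrier in electronic energy with zero-point energy above the separated molecules at ωB97M-V/def2-TZVP//B3LYP-D3(BJ)/def2-SVP in the gas phase that comes to 16.0 kcal/mol. As a shift, going from electronic energy to electronic energy with zero-point energy at B3LYP-D3(BJ)/def2-SVP in the gas phase raises the barrier, counted from the separated molecules, by 1.8 kcal/mol. The enthalpy of activation is the enthalpy of the transition state minus that of the starting molecules, with thermal terms included on top of the zero-point energy. Here the computed value is a barrier in enthalpy above the separated molecules at ωB97M-V/def2-TZVP//B3LYP-D3(BJ)/def2-SVP in the gas phase that comes to 15.3 kcal/mol. The free energy follows as a barrier in free energy (harmonic, 1 atm) above the separated molecules at ωB97M-V/def2-TZVP//B3LYP-D3(BJ)/def2-SVP in the gas phase that comes to 28.6 kcal/mol. With the low modes treated differently, the same saddle point shows a barrier in free energy (low modes after Grimme, 1 atm) above the separated molecules at ωB97M-V/def2-TZVP//B3LYP-D3(BJ)/def2-SVP in the gas phase that comes to 29.3 kcal/mol. Changing the standard state, I get a barrier in free energy (harmonic, 1 M) above the separated molecules at ωB97M-V/def2-TZVP//B3LYP-D3(BJ)/def2-SVP in the gas phase that comes to 26.7 kcal/mol. With both changes made, the optimised structures yield a barrier in free energy (low modes after Grimme, 1 M) above the separated molecules at ωB97M-V/def2-TZVP//B3LYP-D3(BJ)/def2-SVP in the gas phase that comes to 27.4 kcal/mol.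

What do other levels make of the same geometries? Side by side, with the saddle point and the minima on both sides kept as optimised at B3LYP-D3(BJ)/def2-SVP, the barrier in electronic energy above the separated molecules in the gas phase comes to 6.8 kcal/mol at B3LYP-D3(BJ)/def2-SVP, 11.3 kcal/mol at M06-2X/6-311+G(d,p), 12.8 kcal/mol at ωB97X-D/6-311+G(d,p) and 14.2 kcal/mol at ωB97M-V/def2-TZVP. Against the geometry's own level, going from B3LYP-D3(BJ)/def2-SVP to M06-2X/6-311+G(d,p)//B3LYP-D3(BJ)/def2-SVP, in electronic energy in the gas phase, raises the barrier, counted from the separated molecules, by 4.5 kcal/mol. Likewise, going from B3LYP-D3(BJ)/def2-SVP to ωB97X-D/6-311+G(d,p)//B3LYP-D3(BJ)/def2-SVP, in electronic energy in the gas phase, raises the barrier, counted from the separated molecules, by 6.0 kcal/mol.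

And the medium? For toluene, going from the gas phase to a conductor-like polarizable continuum model of toluene at B3LYP-D3(BJ)/def2-SVP, in electronic energy, moves the barrier, counted from the separated molecules, by 0.3 kcal/mol, which counts as about the same, and going from the gas phase to the SMD (solvation model based on density) continuum model of toluene at B3LYP-D3(BJ)/def2-SVP, in electronic energy, moves the barrier, counted from the separated molecules, by 0.1 kcal/mol, which counts as about the same. For acetonitrile, going from the gas phase to a conductor-like polarizable continuum model of acetonitrile at B3LYP-D3(BJ)/def2-SVP, in electronic energy, moves the barrier, counted from the separated molecules, by 0.6 kcal/mol, which counts as about the same, and going from the gas phase to the SMD (solvation model based on density) continuum model of acetonitrile at B3LYP-D3(BJ)/def2-SVP, in electronic energy, moves the barrier, counted from the separated molecules, by 0.2 kcal/mol, which counts as about the same.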